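Start at the reactant end of the path, where you have two partners and every bond stands as drawn. Take the reaction in full: `CC[N+:4](=[CH2:7])[O-:2].C[N:6]=[CH2:5]>>CC[N:4]1[CH2:7][N:6](C)[CH2:5][O:2]1`. As drawn, from left to right, this step is a 1,3-dipolar cycloaddition of a nitrone to an imine.

Read the left-hand partner with me, `CC[N+:4](=[CH2:7])[O-:2]`. N4 carries an ethyl group and a formal positive charge. It is joined to C7 by a double bond and to O2 by a single bond, and O2 carries the formal negative charge. C7 is a methylene end. Now the right-hand partner, `C[N:6]=[CH2:5]`. N6 carries a methyl group and is joined to C5 by a double bond, and C5 is a methylene end as well. Now turn to the product, `CC[N:4]1[CH2:7][N:6](C)[CH2:5][O:2]1`. You can count its ring with your finger: N4, C7, N6, C5, O2, a ring of five atoms. The ethyl group stays on N4 and the methyl group stays on N6. Two bonds form, C7-N6 and O2-C5. In the drawing C7-N4 drops to a single bond and N6-C5 drops to a single bond. So each new bond joins an end of one partner to an end of the other.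

To follow the path you need two conventions. Barriers are counted from the complex of the two partners; unless something else is named they are given in electronic energy, in the gas phase, at B3LYP-D3(BJ)/def2-SVP. The bond orders are of Wiberg's kind, in the IAO basis and the charges are IAO charges. Two matters stay open for you, the order of the two new bonds and the place of the transition state.

Now look at C7 and N6, and at O2 and C5. 3% into the stretch of the path in which the bonds change, the electronic energy at B3LYP-D3(BJ)/def2-SVP in the gas phase stands at 5.6 kcal/mol above the complex of the two partners; C7-N6 is 2.73 Å long (bond order 0.05), O2-C5 is 2.50 Å long (0.07). Stay with C7 and N6, and with O2 and C5, as you walk on along the path. 51% into that stretch the energy stands at 16.9 kcal/mol; C7-N6 is 2.12 Å long (bond order 0.33), O2-C5 is 2.05 Å long (0.35).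

Do C7-N6 and O2-C5 change one after the other, or together? Along the path C7-N6 and O2-C5 change together. Along the path the bonds change in one stage.

Where does the transition state lie? The transition state lies at 57% of the stretch of the path in which the bonds change. Judged by how far the bond changes have come, the transition state is central. The reacting atoms form a ring of five atoms at the transition state, and its shape is exo.

How high is it? The calculation gives a barrier in electronic energy above the complex of the two partners at B3LYP-D3(BJ)/def2-SVP in the gas phase that comes to 17.3 kcal/mol. Beside it stands a barrier in electronic energy above the complex of the two partners at ωB97M-V/def2-TZVP//B3LYP-D3(BJ)/def2-SVP in the gas phase that comes to 18.4 kcal/mol.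

Finally, at 51% of the stretch of the path in which the bonds change the path is not yet at its end: the energy there lies 32.7 kcal/mol above the minimum at the product end of the path. Next comes a reaction energy in electronic energy between the minima at the two ends of the path at B3LYP-D3(BJ)/def2-SVP in the gas phase that comes to -15.8 kcal/mol.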